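Question: how does `OC[C@H]1C[C@H]1O` give up a hydrogen molecule to become `O=C1C[C@@H]1CO`, what does the transition state look like, and how high is the barrier?

The labelled reaction is `OC[C@H]1C[C@H:5]1[OH:1]>>[H][H].OC[C@H]1C[C:5]1=[O:1]`. The forecaster thought at once of a four-center elimination, in which C5, O1, H5 and H1 would have to close up into a small ring. It reasoned that the two hydrogens would be forced toward each other while each still hangs on one of two neighbouring heavy atoms. The forecaster judged that such a geometry should be costly, since the new bond between the hydrogens would lie nearly perpendicular to the bonds being given up. It reasoned further that the three-membered carbon ring would be a liability. The carbonyl carbon of the product was expected to want wide angles, and the forecaster argued that the product would therefore be destabilised against an ordinary ketone. Part of that penalty was expected to be felt already at the saddle point. The hydroxymethyl group, mistakenly taken to be on a remote ring carbon when that carbon is in fact bonded directly to C5, was thought to be too distant to help. From all this the forecaster concluded that the barrier should lie somewhat above what an open-chain alcohol would need for the same elimination.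

On the geometry, the forecaster pictured a bond between the two hydrogens that would be on its way but still stretched against the free molecule. The bond from oxygen to its hydrogen was expected to be substantially broken. Because the product would be costly and the carbonyl only partly developed, the forecaster inferred that the saddle point should be late.

What the drawn structures fix is this. H5-H1 forms, C5-H5 breaks, O1-H1 breaks, and C5-O1 rises to a double bond. The carbon ring and the hydroxymethyl group appear unchanged on both sides of the arrow.

Now the computed geometry. The reacting atoms form a ring of four atoms at the saddle point, which carries a single imaginary frequency of 1983i cm-1. In that mode, O1-H1 makes up 45% of the stretching of the three forming and breaking bonds in the imaginary mode, and H5-H1 makes up 35% of the stretching of the three forming and breaking bonds in the imaginary mode. The pair of hydrogens ends at an H5-H1 distance of 0.76 Å at the product end of the path. On the way there the optimised saddle point has an H5-H1 distance of 0.97 Å at the transition state. The forecast of 1.00 Å for H5-H1 is 0.03 Å longer than the calculated value and counts as a hit. The hydroxyl bond starts from an O1-H1 distance of 0.97 Å at the reactant end of the path. At the top of the path the calculation finds an O1-H1 distance of 1.44 Å at the transition state. For this second length, the forecast of 1.30 Å for O1-H1 is 0.14 Å shorter than the calculated value and counts as a hit. The third bond of the set goes from a C5-H5 distance of 1.10 Å at the reactant end of the path to a C5-H5 distance of 1.42 Å at the transition state.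

The next matter is the energy, and a convention is needed for it: barriers are counted from the minimum at the reactant end of the path; unless something else is named they are given in electronic energy, in the gas phase, at ωB97M-V/def2-TZVP//B3LYP-D3(BJ)/def2-SVP. The climb from the alcohol to the four-membered saddle point comes out as a 95.8 kcal/mol barrier in electronic energy above the minimum at the reactant end of the path at ωB97M-V/def2-TZVP//B3LYP-D3(BJ)/def2-SVP in the gas phase. As to the height, the blind forecast of 90.0 kcal/mol for the barrier in electronic energy above the minimum at the reactant end of the path at ωB97M-V/def2-TZVP//B3LYP-D3(BJ)/def2-SVP in the gas phase lies 5.8 kcal/mol under the calculated value. The whole step has a reaction energy of 36.8 kcal/mol in electronic energy between the minima at the two ends of the path at ωB97M-V/def2-TZVP//B3LYP-D3(BJ)/def2-SVP in the gas phase.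

How far have the bonds come at the top? A word on the quantities used: the charges are IAO charges and the bond orders are of Wiberg's kind, in the IAO basis, at B3LYP-D3(BJ)/def2-SVP. Bond by bond, O1-H1 has covered 83% of the way to its product bond order at the transition state, C5-H5 has covered 59% of the way to its product bond order, and H5-H1 has covered 28% of the way to its product bond order. The carbon-oxygen link shows a C5-O1 bond order of 1.16. Over the set, on average the three forming and breaking bonds stand at 57% of their change in bond order. Along the path the bonds change in one stage. Regarding the place of the saddle point on the path, the blind forecast that the transition state would be late does not hold: this is a central transition state.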